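`C1CCC([C:8](=[O:6])[SiH3:3])C1>>C1CCC([C:8][O:6][SiH3:3])C1`

`c1coc([C:8](=[O:6])[SiH3:3])n1>>c1coc([C:8][O:6][SiH3:3])n1`

As drawn, from left to right, either reaction is a 1,2-shift of silicon from carbon to oxygen in an acylsilane.

The single change between the two structures is the group on C8. The cyclopentyl member carries a saturated ring of five carbon atoms there, and the oxazol-2-yl member carries an oxazol-2-yl ring, five atoms with oxygen and nitrogen both bonded to the ring carbon that holds C8. In each reactant, C8 is double-bonded to O6 and single-bonded to Si3, the silicon of the silyl group. In both reactions the Si3-O6 bond forms, the Si3-C8 bond breaks, and C8-O6 drops to a single bond. The changed group therefore sits directly on C8, an atom that loses a bond, and no bond inside either ring changes as drawn. Each product is a siloxycarbene: O6 links Si3 to C8, and C8 is bonded to O6 and the ring group alone.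

No structure is optimised anew for either level: the geometries are those of B3LYP-D3(BJ)/def2-SVP; at 1.0 kcal/mol or less a gap counts as too close to call; the kind of energy and the medium stay the same throughout: electronic energy, in the gas phase; both members' barriers are counted from the reactant at its lowest located minimum. The barriers at B3LYP-D3(BJ)/def2-SVP are 37.6 kcal/mol for the cyclopentyl member and 39.4 kcal/mol for the oxazol-2-yl member, a gap of 1.8 kcal/mol with the cyclopentyl member as the lower. The cyclopentyl member comes to a barrier of 29.9 kcal/mol at ωB97M-V/def2-TZVP, the oxazol-2-yl member to one of 33.5 kcal/mol, a gap of 3.6 kcal/mol with the cyclopentyl member as the lower. Between B3LYP-D3(BJ)/def2-SVP and ωB97M-V/def2-TZVP the two barriers move by -7.7 kcal/mol (the cyclopentyl member) and -5.9 kcal/mol (the oxazol-2-yl member): the gap (the oxazol-2-yl member's barrier less the cyclopentyl member's) goes from +1.8 kcal/mol to +3.6 kcal/mol and so moves by 1.8 kcal/mol. With 98 pairs of 80 reactions of this class counted, by size, the median move is 6.8 kcal/mol for a barrier and 0.5 kcal/mol for a gap, and eight gaps of ten move by 1.0 kcal/mol or less; 60 of the pairs have a gap that is called at B3LYP-D3(BJ)/def2-SVP: at ωB97M-V/def2-TZVP the order is kept in 54 of these, turned round in none and too close to call in 6; this pair is one of those counted. Where a further pair of the class comes in, carry the gap over from B3LYP-D3(BJ)/def2-SVP to ωB97M-V/def2-TZVP unchanged and allow 1.0 kcal/mol, which covers eight cases of ten; the barriers themselves move at least twice as far: 6.8 kcal/mol in the median against 0.5 kcal/mol; how true either level is lies outside these numbers. This pair's gap moves by 1.8 kcal/mol, beyond the 1.0 kcal/mol that eight of ten keep; and the order stands: the lower barrier is the cyclopentyl member's at B3LYP-D3(BJ)/def2-SVP and at ωB97M-V/def2-TZVP.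

How often such an estimate holds was counted on some computed cases of the class; for further cases it may hold less often.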